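The bonds that have to be made and broken can be picked out of the labelled reaction: `Fc1ccccc1[C:8]#[N+:9][S-:2].Cl[C:1]#[CH:5]>>Fc1ccccc1-[c:8]1[n:9][s:2][c:1](Cl)[cH:5]1`. The step drawn here, read from left to right, is a 1,3-dipolar cycloaddition of a nitrile sulfide to an alkyne. Two bonds are new on the product side: C8-C5, between the nitrile carbon and the hydrogen-bearing alkyne carbon, and S2-C1, between the terminal sulfur and the chlorine-bearing alkyne carbon. Gone are the triple bonds C8-N9 and C5-C1; each of those atom pairs now shares a ring bond. On the left, `Fc1ccccc1[C:8]#[N+:9][S-:2]` is the nitrile sulfide: C8 is triple-bonded to N9, and N9 is bonded to S2 at the end of the chain, with a formal plus charge on N9 and a formal minus charge on S2. C8 also carries an aryl ring with a fluorine ortho to the point of attachment. Its partner, `Cl[C:1]#[CH:5]`, is chloroacetylene, an alkyne with chlorine on C1 and hydrogen on C5. On the right, `Fc1ccccc1-[c:8]1[n:9][s:2][c:1](Cl)[cH:5]1` is an isothiazole, a five-membered ring with no formal charges. In it, the chlorine-bearing C1 stands next to S2, and the hydrogen-bearing C5 stands between C1 and C8, which bears the fluoroaryl ring. The energies are electronic, in the gas phase; only the level of the energy changes: the geometries are those of B3LYP-D3(BJ)/def2-SVP; by reaction energy is meant the difference between the separate, relaxed molecules of the two sides. At B3LYP-D3(BJ)/def2-SVP this step's reaction energy is -85.2 kcal/mol; at ωB97M-V/def2-TZVP it is -91.7 kcal/mol: a shift of -6.5 kcal/mol. Within the class, over 396 counted steps, the median shift is -6.5 kcal/mol and eight of ten fall between -8.3 kcal/mol and -4.7 kcal/mol; among those counted, this step lies inside that span. For a further step of this class, the class's rule gives its reaction energy at ωB97M-V/def2-TZVP as the one at B3LYP-D3(BJ)/def2-SVP less 6.5 kcal/mol; the margin is 1.8 kcal/mol, as far as that span reaches from the median; the margin tells how well the one level can stand in for the other in this class, not how accurate either is. Worked on this step, -85.2 kcal/mol less 6.5 kcal/mol makes -91.7 kcal/mol: the value at ωB97M-V/def2-TZVP, to the tenth.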